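In `FC(F)[C:3]1=[CH:6][CH2:8][N:4]=[N:9][CH2:7]1>>FC(F)[C:3]([CH:6]=[CH2:8])=[CH2:7].[N:4]#[N:9]`, the ring carries a single substituent, a difluoromethyl group on C3, and C3 is bonded to the ring alkene carbon C6 and the methylene carbon C7. The step drawn here, read from left to right, is a retro-Diels-Alder loss of dinitrogen from a 3,6-dihydropyridazine to a diene. The reactant `FC(F)[C:3]1=[CH:6][CH2:8][N:4]=[N:9][CH2:7]1` is a six-membered ring of four carbon atoms and two nitrogen atoms. Going round it from C3, a double bond joins C3 to C6, which bears one hydrogen. A single bond joins C6 to the methylene carbon C8, and a single bond joins C8 to N4. A double bond joins N4 to N9, a single bond joins N9 to the methylene carbon C7, and a single bond closes the ring from C7 to C3. C3 bears no hydrogen; its three neighbours are C6, C7 and the carbon of the difluoromethyl group. That carbon bears two fluorine atoms and one hydrogen, and none of its bonds changes. The two nitrogen atoms bear neither hydrogen nor substituent, and the drawn structures show no formal charge. Two bonds break, C8-N4 and C7-N9, and no bond forms between atoms that were unbonded in the reactant. C8-C6 rises to a double bond, C3-C7 rises to a double bond, C6-C3 drops to a single bond, and N9-N4 rises to a triple bond. The products are the diene `[CH2:8]=[CH:6][C:3](=[CH2:7])C(F)F`, in which C8 and C7 are terminal methylene ends and C3 bears the difluoromethyl group, and dinitrogen, `N#N`. Electronic energies in the gas phase, barriers from the reactant at its lowest located minimum; both levels on geometries from B3LYP-D3(BJ)/def2-SVP. This step's barrier is 10.1 kcal/mol at B3LYP-D3(BJ)/def2-SVP and 13.3 kcal/mol at ωB97M-V/def2-TZVP: it moves by +3.2 kcal/mol. Its class, 326 steps computed alike, has a median of +3.3 kcal/mol for that change, with eight of ten from +2.5 kcal/mol to +4.4 kcal/mol: this step lies inside that span. Add the class's median to a barrier at B3LYP-D3(BJ)/def2-SVP: in eight of ten or more of these steps the sum lay within 1.1 kcal/mol of the barrier at ωB97M-V/def2-TZVP; on a next step of the class allow for as much. For this step the sum is 13.4 kcal/mol and the barrier at ωB97M-V/def2-TZVP 13.3 kcal/mol: 0.1 kcal/mol apart, within the allowance.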